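The bonds to be made and broken are read off the drawn reaction, `COC(=O)[N-:9][N+:5](C)=[CH2:1].C1COC([C:8]#[CH:6])O1>>COC(=O)[N:9]1[N:5](C)[CH2:1][C:8](C2OCCO2)=[CH:6]1`. Two bonds form, C1-C8 and N9-C6, and the drawing shows no bond lost outright. C1-N5 drops to a single bond, and the triple bond C8-C6 becomes a double bond. The azomethine imine `[CH2:1]=[N+:5](C)[N-:9]C(=O)OC` carries formal charges on two neighbouring nitrogens: N5 is positive, bears a methyl group and is double-bonded to the methylene end C1, while N9 is negative and bears a methoxycarbonyl group. In the alkyne `[CH:6]#[C:8]C1OCCO1`, C6 carries a hydrogen and C8 carries a five-membered ring with two oxygen atoms. The new ring in `COC(=O)[N:9]1[CH:6]=[C:8](C2OCCO2)[CH2:1][N:5]1C` has five atoms, N9, N5, C1, C8 and C6, and the formal charges of the azomethine imine are gone. As drawn, from left to right, this step is a 1,3-dipolar cycloaddition of an azomethine imine to an alkyne.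

The saddle point and the minima on both sides were optimised at B3LYP-D3(BJ)/def2-SVP; each other level here is a single point on those geometries. How high is the barrier of this step, level by level? How far does each value lie from the one at the level of the geometry itself? And what does each level give for the whole step?

The setting, unless another is named: electronic energy, B3LYP-D3(BJ)/def2-SVP, the gas phase, with a barrier measured from the complex of the two partners. The optimised saddle point carries an 8.2 kcal/mol barrier above the complex of the two partners, in electronic energy at B3LYP-D3(BJ)/def2-SVP in the gas phase. A single point on that geometry yields a 9.5 kcal/mol barrier above the complex of the two partners, in electronic energy at B3LYP/def2-SVP//B3LYP-D3(BJ)/def2-SVP in the gas phase. The next single point comes to a 6.3 kcal/mol barrier above the complex of the two partners, in electronic energy at PBE0-D3(BJ)/def2-SVP//B3LYP-D3(BJ)/def2-SVP in the gas phase. A further one supplies a 7.9 kcal/mol barrier above the complex of the two partners, in electronic energy at PBE0-D3(BJ)/def2-TZVP//B3LYP-D3(BJ)/def2-SVP in the gas phase. The series closes with a 10.9 kcal/mol barrier above the complex of the two partners, in electronic energy at ωB97M-V/def2-TZVP//B3LYP-D3(BJ)/def2-SVP in the gas phase.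

Now the whole step, from one end of the path to the other. The level of the geometry places it at a -63.1 kcal/mol reaction energy between the minima at the two ends of the path, in electronic energy at B3LYP-D3(BJ)/def2-SVP in the gas phase. The single point that opened the series gives a -62.4 kcal/mol reaction energy between the minima at the two ends of the path, in electronic energy at B3LYP/def2-SVP//B3LYP-D3(BJ)/def2-SVP in the gas phase. Next in the series stand a -73.4 kcal/mol reaction energy between the minima at the two ends of the path, in electronic energy at PBE0-D3(BJ)/def2-SVP//B3LYP-D3(BJ)/def2-SVP in the gas phase and a -67.7 kcal/mol reaction energy between the minima at the two ends of the path, in electronic energy at PBE0-D3(BJ)/def2-TZVP//B3LYP-D3(BJ)/def2-SVP in the gas phase. The series closes with a -63.5 kcal/mol reaction energy between the minima at the two ends of the path, in electronic energy at ωB97M-V/def2-TZVP//B3LYP-D3(BJ)/def2-SVP in the gas phase.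

What remains is the distance of each barrier from the value at the level of the geometry, taken in the same order. To begin, from B3LYP-D3(BJ)/def2-SVP to B3LYP/def2-SVP//B3LYP-D3(BJ)/def2-SVP the barrier, counted from the complex of the two partners, rises by 1.3 kcal/mol; both barriers are in electronic energy in the gas phase. Next, from B3LYP-D3(BJ)/def2-SVP to PBE0-D3(BJ)/def2-SVP//B3LYP-D3(BJ)/def2-SVP the barrier, counted from the complex of the two partners, falls by 1.9 kcal/mol; both barriers are in electronic energy in the gas phase. Then, from B3LYP-D3(BJ)/def2-SVP to PBE0-D3(BJ)/def2-TZVP//B3LYP-D3(BJ)/def2-SVP the barrier, counted from the complex of the two partners, moves by 0.3 kcal/mol: the two values count as about the same; both barriers are in electronic energy in the gas phase. Finally, from B3LYP-D3(BJ)/def2-SVP to ωB97M-V/def2-TZVP//B3LYP-D3(BJ)/def2-SVP the barrier, counted from the complex of the two partners, rises by 2.7 kcal/mol; both barriers are in electronic energy in the gas phase.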